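On the sulfur of the reactant sit three groups as drawn, a methyl group, an oxygen and a two-carbon chain that ends at a para-bromophenyl ring: `C[S@:4](=[O:2])[CH2:9][CH2:7]c1ccc(Br)cc1>>C[S:4][OH:2].Brc1ccc([CH:7]=[CH2:9])cc1`.

The step drawn here, read from left to right, is a sulfoxide syn elimination.

The left side is a single molecule. S4 carries the methyl group, O2 and C9, and the drawing gives this sulfur centre a defined configuration. O2 has a double bond to S4 and no other partner. C9 is a methylene carbon, bonded to S4 and to C7. C7 is the second methylene carbon of the chain: it is benzylic, bonded to C9 and to the ring, and of its two hydrogens H7 is the one that moves. The ring is a six-membered benzene ring, with the bromine para to the chain. The methyl group, the ring and the bromine carry no labels and appear unaltered on the right.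

Two bonds break and one forms. H7-C7 breaks and H7-O2 forms, so H7 passes from carbon to oxygen, and O2 ends as a hydroxyl oxygen with a single bond to S4. C9-S4 breaks as well, and S4 is left bearing the methyl group and that hydroxyl oxygen, with no configuration drawn at sulfur. C7-C9 rises to a double bond: C7 now bears the ring and one hydrogen, and C9 bears two hydrogens at the end of a vinyl group. One molecule on the left thus gives two on the right, a sulfur compound and para-bromostyrene.

On geometries from B3LYP-D3(BJ)/def2-SVP throughout: electronic energies in the gas phase, with barriers from the reactant at its lowest located minimum.

This step's barrier reads 23.6 kcal/mol at B3LYP-D3(BJ)/def2-SVP and 29.8 kcal/mol at B3LYP-D3(BJ)/def2-TZVP, a move by +6.2 kcal/mol.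

The class's own record, 35 steps computed alike: a median move of +6.5 kcal/mol, eight of ten from +6.0 kcal/mol to +7.2 kcal/mol: this step lies inside that span.

What to allow for on a next step of this class computed alike: 0.7 kcal/mol around the barrier at B3LYP-D3(BJ)/def2-SVP with the class's median added, as in eight of ten or more of these steps.

On this step itself 23.6 kcal/mol with the median added gives 30.1 kcal/mol, 0.3 kcal/mol from the 29.8 kcal/mol at B3LYP-D3(BJ)/def2-TZVP: within that allowance; without the median added the miss is 6.2 kcal/mol; this step is one of the 35 steps counted.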